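`CC(C)/[CH:5]=[S+:4]/[O-:3].Fc1c(F)c(F)c([CH:9]=[CH2:2])c(F)c1F>>CC(C)[C@H:5]1[S:4][O:3][C@H:9](c2c(F)c(F)c(F)c(F)c2F)[CH2:2]1`

`CC(C)/[CH:5]=[S+:4]/[O-:3].CN(C)C(=O)[CH:9]=[CH2:2]>>CC(C)[C@H:5]1[S:4][O:3][C@H:9](C(=O)N(C)C)[CH2:2]1`

The two reactions shown share their class: either one, taken from left to right as drawn, is a 1,3-dipolar cycloaddition of a sulfine (a thiocarbonyl oxide) to an alkene.

One group separates these two reactions: C9 of the pentafluorophenyl member carries a pentafluorophenyl ring, and C9 of the dimethylcarbamoyl member carries a dimethylcarbamoyl group. On the left-hand side of each member stand two separate molecules. One is the sulfine: C5 bears an isopropyl group and a hydrogen and is double-bonded to S4, which has a formal positive charge, and S4 is bonded to O3, which has a formal negative charge. The other is an alkene with a double bond between C9 and the methylene end C2. On the right-hand side of each member stands one neutral molecule, a five-membered ring made up of C5, S4, O3, C9 and C2. Two bonds form, and they are the same two in both members: C5-C2 and O3-C9. C5-S4 drops to a single bond, C2-C9 drops to a single bond, and the two formal charges are gone. The changed group sits directly on C9, an atom whose bonds change, on both sides of each reaction. On the left, C9 is one end of the alkene double bond; on the right, it is the ring carbon bonded to O3 and C2. In the pentafluorophenyl member a carbon of the aromatic ring is joined to C9; in the dimethylcarbamoyl member the carbonyl carbon is.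

The reaction energies compared are electronic ones, for the gas phase; one definition serves both members: right-hand side less left-hand side, taken between the separate, relaxed molecules of the two sides; which member has the lower, that is the more negative, reaction energy is said only for differences above 1.0 kcal/mol; the structures of reactants and products were optimised once, at B3LYP-D3(BJ)/def2-SVP, and both levels use them.

At B3LYP/def2-SVP the pentafluorophenyl member shows a reaction energy of -33.2 kcal/mol, the dimethylcarbamoyl member one of -38.3 kcal/mol; the dimethylcarbamoyl member's reaction energy is the lower of the two, by 5.1 kcal/mol.

At B3LYP-D3(BJ)/def2-SVP, -42.1 kcal/mol is computed as the reaction energy of the pentafluorophenyl member, -47.5 kcal/mol as that of the dimethylcarbamoyl member: a difference of 5.4 kcal/mol, and the dimethylcarbamoyl member lies lower.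

On paper, the dimethylcarbamoyl member's reaction forwards and the pentafluorophenyl member's backwards add up to an exchange, whose energy is the dimethylcarbamoyl member's reaction energy less the pentafluorophenyl member's.

The step from B3LYP/def2-SVP to B3LYP-D3(BJ)/def2-SVP changes the reaction energy of the pentafluorophenyl member by -8.9 kcal/mol and that of the dimethylcarbamoyl member by -9.2 kcal/mol; with its sign, the difference is -5.1 kcal/mol before and -5.4 kcal/mol after the change, 0.3 kcal/mol apart.

Within the class (480 counted pairs from 376 reactions), by size, reaction energies shift by 9.4 kcal/mol in the median and differences change by 0.5 kcal/mol; eight in ten differences change by no more than 1.2 kcal/mol; a lower member can be named at B3LYP/def2-SVP in 372 pairs: at B3LYP-D3(BJ)/def2-SVP the same member is lower in 347, the other in none, and the call is too close in 25; this pair was itself counted.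

If the pair is a new one of this class, take the difference at B3LYP-D3(BJ)/def2-SVP to be its value at B3LYP/def2-SVP: within 1.2 kcal/mol of that value eight times out of ten; the lower member stays the lower in 347 of 372 pairs that can be ranked; the 0.5 kcal/mol of a difference compares with 9.4 kcal/mol for a reaction energy on its own: at least double; what is measured is the change of level, not the error of either level.

In this pair the difference changes by 0.3 kcal/mol, within the rule's 1.2 kcal/mol; and the dimethylcarbamoyl member keeps the lower reaction energy from B3LYP/def2-SVP to B3LYP-D3(BJ)/def2-SVP.

How often such an estimate holds was counted on some computed cases of the class; for further cases it may hold less often.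

A basis as small as def2-SVP describes oxidised sulfur poorly. With the geometries unchanged, a better level, ωB97M-V/def2-TZVP, gives reaction energies of -34.3 kcal/mol for the pentafluorophenyl member and -38.2 kcal/mol for the dimethylcarbamoyl member.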